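Two bonds have to be made in the step `Cl[C:5]([CH:3]=[CH2:2])=[CH2:9].N#Cc1cccc([CH:7]=[O:4])c1>>N#Cc1cccc([C@@H:7]2[CH2:2][CH:3]=[C:5](Cl)[CH2:9][O:4]2)c1`: C2-C7 and C9-O4. No bond has to break entirely. What goes is double-bond character: C7-O4 drops to a single bond, as do C2-C3 and C5-C9, and C3-C5 rises to a double bond. The diene carries a chlorine on C5, and its two ends are the methylene carbons C2 and C9. The other partner is an aldehyde that offers C7 and O4, and its aryl ring bears a cyano group. C2 binds C7 and C9 binds O4, so a ring of six atoms closes through C7, C2, C3, C5, C9 and O4. The chlorine stays on C5, and C7 becomes a ring carbon that holds the aryl group.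

The step drawn here, read from left to right, is a hetero-Diels-Alder reaction of a diene with a heterodienophile.

The saddle point between the two ends has the reacting atoms in a ring of six atoms, and its arrangement is endo. How high is the barrier of this step? That question leads to two others: from where is the count started, and at which level is the energy taken?

The level is ωB97M-V/def2-TZVP//B3LYP-D3(BJ)/def2-SVP in the gas phase, the energies are given in electronic energy and a barrier is counted from the separated molecules, unless something else is named. For this step the calculation gives a 25.6 kcal/mol barrier above the separated molecules, in electronic energy at ωB97M-V/def2-TZVP//B3LYP-D3(BJ)/def2-SVP in the gas phase.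

The two partners also form a complex at the reactant end of the path, and this minimum is a starting point of its own. Here the step has a 29.2 kcal/mol barrier above the complex of the two partners, in electronic energy at ωB97M-V/def2-TZVP//B3LYP-D3(BJ)/def2-SVP in the gas phase. How far apart do the two zeros lie at the level where the geometries were obtained? Counted from the complex of the two partners the barrier in electronic energy at B3LYP-D3(BJ)/def2-SVP in the gas phase is 5.4 kcal/mol higher than counted from the separated molecules. Keep basis-set superposition in mind: with a double-zeta basis, partners that sit close use each other's basis functions, so the complex and the saddle point both come out a few kcal/mol too low relative to the separated molecules.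

Now the structures stay fixed and only the energy evaluation changes. How far does the barrier move? Level after level on the same structures (the saddle point and the minima on both sides, from B3LYP-D3(BJ)/def2-SVP), the barrier in electronic energy above the separated molecules in the gas phase reads 20.1 kcal/mol at B3LYP-D3(BJ)/def2-SVP, 24.0 kcal/mol at M06-2X/6-311+G(d,p), 22.0 kcal/mol at M06-2X/6-31G(d), 23.6 kcal/mol at ωB97X-D/def2-SVP and 25.6 kcal/mol at ωB97M-V/def2-TZVP.

Each shift can also be stated on its own. With B3LYP-D3(BJ)/def2-SVP as the reference, M06-2X/6-311+G(d,p)//B3LYP-D3(BJ)/def2-SVP gives a barrier, counted from the separated molecules, that is 3.9 kcal/mol higher, in electronic energy in the gas phase. Likewise, with B3LYP-D3(BJ)/def2-SVP as the reference, M06-2X/6-31G(d)//B3LYP-D3(BJ)/def2-SVP gives a barrier, counted from the separated molecules, that is 1.9 kcal/mol higher, in electronic energy in the gas phase. Finally, with B3LYP-D3(BJ)/def2-SVP as the reference, ωB97X-D/def2-SVP//B3LYP-D3(BJ)/def2-SVP gives a barrier, counted from the separated molecules, that is 3.5 kcal/mol higher, in electronic energy in the gas phase.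

Where does the step lead? The path ends with a -21.3 kcal/mol reaction energy between the minima at the two ends of the path, in electronic energy at ωB97M-V/def2-TZVP//B3LYP-D3(BJ)/def2-SVP in the gas phase. The same path has a -18.1 kcal/mol reaction energy between the minima at the two ends of the path, in electronic energy at B3LYP-D3(BJ)/def2-SVP in the gas phase.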